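`CC(=O)[CH:5]=[N+:8]=[N-:1].COC[C:7](C)=[CH2:9]`

Let us start with the ring in which the bonds change: at the saddle point the reacting atoms C5, N8, N1, C9 and C7 form a ring of five atoms, with the acetyl carbonyl group turned s-trans to the reacting C5-N8 double bond beside it. We draw the two molecules side by side, `CC(=O)[CH:5]=[N+:8]=[N-:1]` and `COC[C:7](C)=[CH2:9]`. In the diazo compound C5 carries the acetyl group and a hydrogen, N8 bears the formal positive charge, and N1 at the end bears the negative one. In the alkene C7 carries a methyl group and the methoxymethyl group, and C9 is the methylene end.

Now we connect them. C5-C7 forms and N1-C9 forms, so a ring closes. C5-N8 drops to a single bond, and C7-C9 drops to a single bond. What we get is `COC[C@@:7]1(C)[C@@H:5](C(C)=O)[N:8]=[N:1][CH2:9]1`, with both formal charges gone and two neighbouring stereocentres at C5 and C7.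

All geometries of this step, the saddle point and the minima on both sides, come from a single optimisation level, and every other level is a single point on them. Before we write any energy on the board we fix the convention: the level is B3LYP-D3(BJ)/def2-SVP in the gas phase and the energies are given in electronic energy, unless something else is named; a barrier is counted from the separated molecules.

How high is the climb to this saddle point, and how does the number depend on the level we name with it? For the whole set of levels, the barrier in electronic energy above the separated molecules in the gas phase, always with the saddle point and the minima on both sides as optimised at B3LYP-D3(BJ)/def2-SVP, comes to 17.1 kcal/mol at B3LYP-D3(BJ)/def2-SVP, 20.8 kcal/mol at B3LYP-D3(BJ)/def2-TZVP, 19.5 kcal/mol at PBE0-D3(BJ)/def2-TZVP, 21.7 kcal/mol at ωB97M-V/def2-TZVP and 21.2 kcal/mol at ωB97X-D/6-311+G(d,p).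

What is released once the ring has closed? At the geometry's own level we have a reaction energy of -27.9 kcal/mol in electronic energy between the separate, relaxed molecules of the two sides at B3LYP-D3(BJ)/def2-SVP in the gas phase. With the same functional name and the next basis set the calculation finds a reaction energy of -21.0 kcal/mol in electronic energy between the separate, relaxed molecules of the two sides at B3LYP-D3(BJ)/def2-TZVP//B3LYP-D3(BJ)/def2-SVP in the gas phase. Next on the board stands a reaction energy of -30.9 kcal/mol in electronic energy between the separate, relaxed molecules of the two sides at PBE0-D3(BJ)/def2-TZVP//B3LYP-D3(BJ)/def2-SVP in the gas phase. Then we write a reaction energy of -33.4 kcal/mol in electronic energy between the separate, relaxed molecules of the two sides at ωB97M-V/def2-TZVP//B3LYP-D3(BJ)/def2-SVP in the gas phase. The remaining entry is a reaction energy of -32.8 kcal/mol in electronic energy between the separate, relaxed molecules of the two sides at ωB97X-D/6-311+G(d,p)//B3LYP-D3(BJ)/def2-SVP in the gas phase.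

Now the shifts of the barrier against the geometry's own level, in the same order. In electronic energy in the gas phase, the change from B3LYP-D3(BJ)/def2-SVP to B3LYP-D3(BJ)/def2-TZVP//B3LYP-D3(BJ)/def2-SVP raises the barrier, counted from the separated molecules, by 3.7 kcal/mol. In electronic energy in the gas phase, the change from B3LYP-D3(BJ)/def2-SVP to PBE0-D3(BJ)/def2-TZVP//B3LYP-D3(BJ)/def2-SVP raises the barrier, counted from the separated molecules, by 2.3 kcal/mol. In electronic energy in the gas phase, the change from B3LYP-D3(BJ)/def2-SVP to ωB97M-V/def2-TZVP//B3LYP-D3(BJ)/def2-SVP raises the barrier, counted from the separated molecules, by 4.6 kcal/mol. In electronic energy in the gas phase, the change from B3LYP-D3(BJ)/def2-SVP to ωB97X-D/6-311+G(d,p)//B3LYP-D3(BJ)/def2-SVP raises the barrier, counted from the separated molecules, by 4.1 kcal/mol.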